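`CC(C)[C:2]#[CH:4].Cl[B:3](Cl)[Cl:1]`

C2-B3 and C4-Cl1 have to be made and B3-Cl1 has to be broken in `CC(C)[C:2]#[CH:4].Cl[B:3](Cl)[Cl:1]>>CC(C)/[C:2](=[CH:4]/[Cl:1])[B:3](Cl)Cl`. The step drawn here, read from left to right, is a haloboration of an alkyne, boron and the halogen adding to one side over four centres. The left side holds two molecules: an alkyne whose inner carbon C2 carries the isopropyl group and whose terminal carbon C4 carries a hydrogen, and boron trichloride, with three chlorines on B3, one of them Cl1. The right side holds one molecule. There C2 is bonded to the isopropyl group, to B3 and to C4; B3 keeps two chlorines; C4 holds the hydrogen and Cl1. The link between C2 and C4 is drawn triple on the left and double on the right. Cl1 thus leaves B3 and ends on C4, the alkyne carbon that has no bond to boron in the product.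

The saddle point of this step and the minima on both sides were optimised at B3LYP-D3(BJ)/def2-SVP in the gas phase. Those structures then serve for single points at two further levels. How high is the barrier at each of the three levels? How far does each single-point level stand from the level of the geometry? And what energy does the whole step carry at each of them?

What follows is electronic energy at B3LYP-D3(BJ)/def2-SVP in the gas phase wherever nothing else is named, with each barrier counted from the separated molecules. Starting with the shifts, going from B3LYP-D3(BJ)/def2-SVP to M06-2X/6-31G(d)//B3LYP-D3(BJ)/def2-SVP, in electronic energy in the gas phase, raises the barrier, counted from the separated molecules, by 2.7 kcal/mol. For the remaining level, going from B3LYP-D3(BJ)/def2-SVP to M06-2X/def2-TZVP//B3LYP-D3(BJ)/def2-SVP, in electronic energy in the gas phase, raises the barrier, counted from the separated molecules, by 6.8 kcal/mol. What, then, are the barriers themselves? With the saddle point and the minima on both sides kept as optimised at B3LYP-D3(BJ)/def2-SVP, the barrier in electronic energy above the separated molecules in the gas phase comes to 12.8 kcal/mol at B3LYP-D3(BJ)/def2-SVP, 15.5 kcal/mol at M06-2X/6-31G(d) and 19.6 kcal/mol at M06-2X/def2-TZVP.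

Now the whole step, from the alkyne and boron trichloride to the product. The step has a reaction energy of -18.8 kcal/mol in electronic energy between the separate, relaxed molecules of the two sides at B3LYP-D3(BJ)/def2-SVP in the gas phase. The single points assign it a reaction energy of -18.4 kcal/mol in electronic energy between the separate, relaxed molecules of the two sides at M06-2X/6-31G(d)//B3LYP-D3(BJ)/def2-SVP in the gas phase and a reaction energy of -13.9 kcal/mol in electronic energy between the separate, relaxed molecules of the two sides at M06-2X/def2-TZVP//B3LYP-D3(BJ)/def2-SVP in the gas phase.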